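What would you think first on seeing `C[C:8]([O:1][CH2:9][C:5](Oc1ccccc1)=[CH2:7])=[S:3]>>C[C:8](=[O:1])[S:3][CH2:7][C:5](Oc1ccccc1)=[CH2:9]`? The forecaster thought first of the driving force. Before we follow it, read the drawing with me. On the left, C8 carries a methyl group, a double bond to S3 and a single bond to O1. O1 is joined to C9, C9 is joined to C5, and C5 carries the phenoxy group and a double bond to C7. On the right, S3 is bonded to C7 and C8 holds a double bond to O1. So S3-C7 forms and O1-C9 breaks. Meanwhile C8-O1 rises to a double bond, S3-C8 drops to a single bond, C9-C5 rises to a double bond and C5-C7 drops to a single bond.

The step drawn here, read from left to right, is a concerted [3,3] rearrangement of an O-allylic thiono compound to the S-allylic thiolo compound.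

Now back to the forecaster. It reasoned that a carbonyl in place of a thiocarbonyl and a carbon-sulfur single bond in place of a carbon-oxygen one would put the product well below the reactant. The forecaster inferred an early transition state from that driving force. Such a transition state should have O1-C9 only somewhat stretched and S3-C7 still long. The forecaster expected a barrier below that of an ordinary ester-derived rearrangement. It judged that the phenoxy group on C5 should bring the barrier down somewhat. The forecaster argued that donation from that oxygen would stabilise partial positive character at C5 and that it would make C7 more nucleophilic toward sulfur, but this polarity is probably mistaken: in such rearrangements sulfur is usually the nucleophile, and positive character builds at the allyl ends, C7 and C9.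

What does the optimised saddle point look like? It is a chair: its six ring atoms lie roughly as in the chair form of cyclohexane.

Take the breaking bond. In the calculation, the path opens with an O1-C9 distance of 1.42 Å at the reactant end of the path, and the saddle point has an O1-C9 distance of 1.90 Å at the transition state.

The forecast of 1.90 Å for O1-C9 came out exactly right, which counts as a hit.

Now go across the ring to the forming bond. The path ends with an S3-C7 distance of 1.84 Å at the product end of the path, and the saddle point has an S3-C7 distance of 2.63 Å at the transition state.

The forecast of 2.60 Å for S3-C7 came out 0.03 Å too short, which counts as a hit.

How far has each bond come? You need one convention for that: charges are IAO charges and bond orders are Wiberg bond orders in the IAO basis, at B3LYP-D3(BJ)/def2-SVP. The two bonds drawn as forming and breaking show a bond order of 0.27 for S3-C7 at the transition state and a bond order of 0.44 for O1-C9. Around the thiocarbonyl carbon, the saddle point has a bond order of 1.42 for C8-O1 and a bond order of 1.44 for S3-C8. Along the allyl part it has a bond order of 1.30 for C9-C5 and a bond order of 1.52 for C5-C7. What about the charges on the two heteroatoms? The path opens with a charge of -0.29 e on O1 at the reactant end of the path and a charge of -0.16 e on S3, and the saddle point has a charge of -0.39 e on O1 at the transition state and a charge of -0.16 e on S3.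

Put the progress of the two bonds into percentages: S3-C7 stands at 27% of its change in bond order, and O1-C9 stands at 53% of its change in bond order. On average the two forming and breaking bonds stand at 40% of their change in bond order.

The blind forecast that the transition state would be early does not hold: the saddle point is central.

And the course of the path? The path runs in one stage, and along the path O1-C9 changes before S3-C7.

Now for the energies: what follows is electronic energy at ωB97M-V/def2-TZVP on geometries from B3LYP-D3(BJ)/def2-SVP in the gas phase wherever nothing else is named, with each barrier counted from the reactant at its lowest located minimum. The step carries a -14.2 kcal/mol reaction energy in electronic energy between the separate, relaxed molecules of the two sides at ωB97M-V/def2-TZVP//B3LYP-D3(BJ)/def2-SVP in the gas phase.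

What does the medium do to the climb? Going from the gas phase to a conductor-like polarizable continuum model of toluene at B3LYP-D3(BJ)/def2-SVP, in electronic energy, moves the barrier, counted from the reactant at its lowest located minimum, by 0.7 kcal/mol, which counts as about the same. Going from the gas phase to a conductor-like polarizable continuum model of acetonitrile at B3LYP-D3(BJ)/def2-SVP, in electronic energy, lowers the barrier, counted from the reactant at its lowest located minimum, by 1.5 kcal/mol.

And how high is the climb itself? The barrier in electronic energy above the reactant at its lowest located minimum in the gas phase, always with the saddle point and the minima on both sides as optimised at B3LYP-D3(BJ)/def2-SVP, comes to 30.4 kcal/mol at B3LYP-D3(BJ)/def2-SVP, 36.7 kcal/mol at M06-2X/def2-TZVP, 37.4 kcal/mol at ωB97X-D/def2-SVP, 36.3 kcal/mol at ωB97X-D/def2-TZVP and 36.0 kcal/mol at ωB97M-V/def2-TZVP.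

The blind forecast of 24.0 kcal/mol for the barrier in electronic energy above the reactant at its lowest located minimum at ωB97M-V/def2-TZVP//B3LYP-D3(BJ)/def2-SVP in the gas phase came out 12.0 kcal/mol too low.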